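`CC[C:8](=[CH2:1])[CH:5]=[O:2].C1C[CH:3]=[CH:9]O1`

Let us draw the ring of atoms in which the bonds change: C1, C8, C5, O2, C3, C9, and back to C1. At the saddle point these six reacting atoms close up into a ring, and the approach is exo. The two molecules that supply them are the enal `CC[C:8](=[CH2:1])[CH:5]=[O:2]` and the cyclic enol ether `C1C[CH:3]=[CH:9]O1`. The enal brings four atoms of the ring, from the methylene end C1 through C8 and C5 to the carbonyl oxygen O2. The enol ether brings C3 and C9, and C9 is the carbon that carries the ring oxygen.

We read the bond changes straight off the drawing. C1-C9 forms and O2-C3 forms. C1-C8 drops to a single bond, C5-O2 drops to a single bond, and C9-C3 drops to a single bond. C8-C5 rises to a double bond. What we end with is `CC[C:8]1=[CH:5][O:2][C@@H:3]2CCO[C@@H:9]2[CH2:1]1`, two rings sharing the C3 and C9 edge, with the ethyl group still on C8.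

Now we want an energy for this step, and for that we need a convention. For everything we write from here on, the level is B3LYP-D3(BJ)/def2-SVP in the gas phase and the energies are given in electronic energy, unless something else is named; a barrier is counted from the separated molecules. The saddle point and the minima on both sides were optimised there, and every other level we bring in is a single point on those geometries.

That leaves questions on the board. How much does the number we quote for this barrier depend on the level we name beside it? Which way does each change of level take it, and by how much?

We take the shifts before the barriers, starting with the level nearest in name to our own. In electronic energy in the gas phase, the change from B3LYP-D3(BJ)/def2-SVP to B3LYP/def2-SVP//B3LYP-D3(BJ)/def2-SVP raises the barrier, counted from the separated molecules, by 7.5 kcal/mol. Next we keep our own level's method and exchange only the basis set, and in electronic energy in the gas phase, the change from B3LYP-D3(BJ)/def2-SVP to B3LYP-D3(BJ)/6-31G(d)//B3LYP-D3(BJ)/def2-SVP moves the barrier, counted from the separated molecules, by 0.8 kcal/mol, which counts as about the same. Then we go to the last level, which carries a different name in both parts, and there in electronic energy in the gas phase, the change from B3LYP-D3(BJ)/def2-SVP to M06-2X/6-311+G(d,p)//B3LYP-D3(BJ)/def2-SVP raises the barrier, counted from the separated molecules, by 5.7 kcal/mol.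

With the shifts on the board we can write the barriers themselves beside them, in the same order. The geometry's own level gives a barrier of 20.9 kcal/mol in electronic energy above the separated molecules at B3LYP-D3(BJ)/def2-SVP in the gas phase. In the next row we enter a barrier of 28.4 kcal/mol in electronic energy above the separated molecules at B3LYP/def2-SVP//B3LYP-D3(BJ)/def2-SVP in the gas phase. With the exchanged basis set the calculation finds a barrier of 20.1 kcal/mol in electronic energy above the separated molecules at B3LYP-D3(BJ)/6-31G(d)//B3LYP-D3(BJ)/def2-SVP in the gas phase. The final row of our column holds a barrier of 26.6 kcal/mol in electronic energy above the separated molecules at M06-2X/6-311+G(d,p)//B3LYP-D3(BJ)/def2-SVP in the gas phase.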